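How far along its path does the saddle point of this step lie, and does the step stand with others of its class?

Let us start with the groups at the reacting atoms, and read them straight off the drawing: `COc1ccc([C:8]2=[C:9](C#N)[C@H:1]3O[C@@H:6]2[CH:4]=[CH:5]3)cc1>>COc1ccc([C:8]#[C:9]C#N)cc1.o1[cH:1][cH:5][cH:4][cH:6]1`. C8 carries a phenyl ring, and that ring has a methoxy group para to C8. C9 carries a cyano group. C8 and C9 are the two ends of a double bond, and neither of them bears a hydrogen. C1 is bonded to C9, and C6 is bonded to C8. Each of these two bridgehead carbons carries one hydrogen, and each is bonded to the same bridging oxygen. Next to C1 stands C5, and next to C6 stands C4. Both of these carry one hydrogen, and they are the two ends of the other carbon-carbon double bond in the reactant.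

Now walk around the carbon skeleton: C1, C9, C8, C6, C4, C5 and back to C1. That is a six-membered ring. The oxygen spans C1 and C6, so the bicycle also holds two five-membered rings, each with the oxygen in it.

As drawn, from left to right, this step is a retro-Diels-Alder loss of an alkyne from a 7-oxanorbornadiene to a furan.

Let us go through that bond by bond. Two bonds break, C1-C9 and C6-C8, and one molecule becomes two. No new bond appears between atoms that were apart in the reactant. C8-C9 rises to a triple bond. The methoxyphenyl group stays on C8 and the cyano group stays on C9, so the alkyne leaves with both of those groups. In the other fragment, C1-C5 rises to a double bond, C4-C6 rises to a double bond, and C5-C4 drops to a single bond. The oxygen stays bonded to C1 and to C6. The four carbons and the oxygen make up the five-membered ring of the furan, and each of those carbons keeps its one hydrogen.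

The path therefore runs from the bicycle at one end to the separating alkyne and furan at the other. How far have C1-C9 and C6-C8 come at the saddle point, and where does that stand among steps of this class?

Energies are electronic, at B3LYP-D3(BJ)/def2-SVP in the gas phase, counted from the minimum at the reactant end of the path; how far a bond has come means the share made of its change in Wiberg bond order between the path's two ends. 33.5 kcal/mol up to the saddle point, +7.1 kcal/mol from end to end of the path. The saddle point has C1-C9 at 2.24 Å (bond order 0.32) and C6-C8 at 2.08 Å (bond order 0.43). 60%: so far, on the mean, the two breaking bonds have come at the saddle point; over 90 steps of the class, computed alike, the median is 60%, and the middle eight tenths run from 59% to 62%: this step lies at that median. These steps split at their median reaction energy, +11.2 kcal/mol: the less uphill half has its saddle points at a median of 60%, the other half at 61%: within a point of each other: in this class the two halves do not part; this step is of the less uphill half. Three classes computed alike, in the order of their median reaction energies, each with that median and with the median of how far the bonds have come at its saddle points: 233 steps of the kind a 1,3-dipolar cycloaddition of a diazo compound to an alkyne: -44.0 kcal/mol, 27%; 94 steps of the kind a six-electron ring closure of a dienylketene to a cyclohexa-2,4-dienone: -28.2 kcal/mol, 28%; this step's own class, 90 steps: +11.2 kcal/mol, 60%. In this step's class the bonds have come within 2 points of the class's median in eight of ten or more of the steps: so much to allow for on a next step of the class.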